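Exam question: trace the step `C[Si](C)(C)O[C:7](=[CH2:2])[O:9][CH2:8]/[CH:5]=[CH:6]/C(F)(F)F>>C[Si](C)(C)O[C:7]([CH2:2][C@H:6](C(F)(F)F)[CH:5]=[CH2:8])=[O:9]` along its path from the reactant end to the product end, and state the height of its barrier and the place of its transition state.

Answer: the bond C2-C6 has to form and the bond O9-C8 has to break. In the same step C7-O9 rises to a double bond, C2-C7 drops to a single bond, C8-C5 rises to a double bond and C5-C6 drops to a single bond. The atoms of the reactant run in one chain from C2 through C7, O9, C8 and C5 to C6. C2 is a methylene end on C7, and C8 is a methylene group between O9 and C5. The trifluoromethyl group stands on C6, and C7 carries another oxygen atom, which bears the trimethylsilyl group. O9 links C7 to C8 in the reactant, and in the product it is bonded to C7 alone. In the product C6 is bonded to C2, C5, the trifluoromethyl group and a hydrogen atom, and C8 is a methylene end on C5.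

The step drawn here, read from left to right, is a Claisen-type [3,3]-sigmatropic rearrangement of an allyl vinyl or allyl aryl ether, sulfide or amine. Along the path the bonds change in one stage.

The level is B3LYP-D3(BJ)/def2-SVP in the gas phase, the energies are given in electronic energy and a barrier is counted from the minimum at the reactant end of the path, unless something else is named. By bond order is meant the Wiberg bond order in the IAO basis. Open are the place of the transition state, the height of the barrier and the progress of the bond changes at that place.

The bonds to look at are C2-C6 and O9-C8. In the calculation, 2% of the way along the stretch of the path in which the bonds change, the electronic energy at B3LYP-D3(BJ)/def2-SVP in the gas phase lies 11.9 kcal/mol above the minimum at the reactant end of the path; C2-C6 measures 2.84 Å (bond order 0.03), O9-C8 measures 1.48 Å (0.87).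

Where does the transition state lie? The transition state comes at 39% of the stretch of the path in which the bonds change. The calculation places the reacting atoms of the transition state in a ring of six atoms, a boat. How far have the bond changes come there? Judged by how far the bond changes have come at the transition state, 36% on average (under 40% early, over 60% late), the transition state is early; the per cent of the stretch says where it lies on the way, which is another measure. How high is the barrier? The calculation gives a barrier of 21.4 kcal/mol at B3LYP-D3(BJ)/def2-SVP in the gas phase, in electronic energy, above the minimum at the reactant end of the path. Beside it stands a barrier of 27.0 kcal/mol at ωB97M-V/def2-TZVP//B3LYP-D3(BJ)/def2-SVP in the gas phase, in electronic energy, above the minimum at the reactant end of the path.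

Turn again to C2-C6 and O9-C8. 73% of the way along the stretch of the path in which the bonds change, the electronic energy at B3LYP-D3(BJ)/def2-SVP in the gas phase lies 5.6 kcal/mol above the minimum at the reactant end of the path; C2-C6 measures 2.07 Å (bond order 0.70), O9-C8 measures 2.24 Å (0.10).

The path goes on beyond the point at 73% of that stretch: the energy there is still 41.0 kcal/mol above the minimum at the product end of the path. The step has a -35.4 kcal/mol reaction energy at B3LYP-D3(BJ)/def2-SVP in the gas phase, in electronic energy, between the minima at the two ends of the path.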